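`COC[C@:1]1([Cl:3])[N:5]=[N:7]1`

C1-N5 and C1-N7 are the two bonds that break in `COC[C@:1]1([Cl:3])[N:5]=[N:7]1>>COC[C:1][Cl:3].[N:5]#[N:7]`.

The step drawn here, read from left to right, is a loss of dinitrogen from a diazirine to a carbene.

Is there a bond to make as well? The drawing joins no pair of atoms that were apart on the left, and the only change beyond the two breaking bonds lies between the nitrogen atoms.

What stands on the left? The reactant `COCC1(Cl)N=N1` is a single molecule, a three-membered ring of one carbon and two nitrogen atoms, with a double bond between the nitrogens.

What sits at the reacting atoms? Beyond N5 and N7, C1 carries Cl3 and a methoxymethyl group. N5 and N7 carry no substituent.

What stands on the right? There are two molecules, the carbene `COC[C:1][Cl:3]` and dinitrogen `N#N`. The ring is gone, and C1 in the carbene carries no formal charge.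

What becomes of the nitrogens? N5 and N7 leave as a molecule of their own, in which N5-N7, double in the ring, rises to a triple bond.

A reaction energy here is the product side's energy less the reactant side's, taken between the separate, relaxed molecules of the two sides; the geometries, the harmonic frequencies and the energies all come from one level, B3LYP-D3(BJ)/def2-SVP in the gas phase; in this class one molecule becomes two; free energies are for ideal gases at 298.15 K, each species at 1 atm.

In electronic energy the reaction energy is 13.4 kcal/mol, in free energy -0.9 kcal/mol: this step's correction comes to -14.3 kcal/mol.

-11.3 kcal/mol is the entropy term by itself: splitting one molecule into two trades vibration for translation and rotation; beside the entropy term stands -3.0 kcal/mol of zero-point energy and thermal enthalpy.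

Across all classes, over 8,144 computed steps in which one molecule becomes two (none larger than 24 non-hydrogen atoms), the middle one of the corrections is -15.1 kcal/mol; four in five stay between -17.1 kcal/mol and -13.3 kcal/mol; so a step of no known class is estimated by its electronic reaction energy less 15.1 kcal/mol, with 2.0 kcal/mol as the margin. The margin is too narrow for some kinds of splitting, though, which take off about 18 kcal/mol.

-14.3 kcal/mol is the median correction of 107 counted steps of this one class; four in five of them lie from -14.8 kcal/mol to -12.9 kcal/mol; the step told here stands inside that range.

For a further step of the class: take 14.3 kcal/mol off its electronic reaction energy to obtain the one in free energy; margin 1.4 kcal/mol, that range's farthest reach from its median; the margins told here describe the correction's spread, not the reaction energy's accuracy.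

This step by the coarser rule: -1.7 kcal/mol, against -0.9 kcal/mol from the calculation, a gap of 0.8 kcal/mol, inside that rule's margin of 2.0 kcal/mol.

With the class's median, 13.4 kcal/mol less 14.3 kcal/mol, the estimate for this step, -0.9 kcal/mol, meets the computed value to the tenth; on this step the class's rule is the closer of the two. With the geometries unchanged, a better level, ωB97M-V/def2-TZVP, gives this step an electronic reaction energy of +7.2 kcal/mol.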